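`C[C:5]1(C)[CH:9]=[CH:4][CH:8]=[C:7](c2cccc(C#N)c2)[S:3]1`

A: Start at S3. It is bonded to C5, which carries two methyl groups, and to C7, which carries a benzene ring with a cyano group in the meta position.

B: And the rest of the ring?

A: C5 is joined to C9, C9 is double-bonded to C4, C4 is joined to C8, and C8 is double-bonded to C7. The step as drawn is `C[C:5]1(C)[CH:9]=[CH:4][CH:8]=[C:7](c2cccc(C#N)c2)[S:3]1>>C[C:5](C)=[CH:9]/[CH:4]=[CH:8]\[C:7](c1cccc(C#N)c1)=[S:3]`.

B: Name it.

A: As drawn, from left to right, this step is a six-electron ring opening of a 2H-thiopyran, in which the bond from sulfur to the saturated ring carbon breaks, to an open-chain thiocarbonyl compound with a cis middle double bond.

B: Which bonds does the drawing change?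

A: S3-C5 breaks. S3-C7 rises to a double bond, and so do C5-C9 and C4-C8. C9-C4 drops to a single bond, and so does C8-C7.

B: What was to be expected from the structures alone?

A: The forecaster reasoned that nothing in the drawing pointed to an intermediate. It expected a single transition state on a path of one stage.

B: And the height of the barrier?

A: The forecaster thought that the S3-C5 bond was long and weak. It expected help from the two methyl groups on C5. The open-chain compound should lie a little above the closed ring. The forecaster concluded that these three points would fix the barrier.

B: And the place of the transition state?

A: It reasoned that the two ends would lie close in energy. The transition state should then be central.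

B: On what footing do the numbers stand?

A: Energies are given in electronic energy at B3LYP-D3(BJ)/def2-SVP in the gas phase and a barrier is counted from the minimum at the reactant end of the path, unless something else is named. Bond orders are Wiberg bond orders in the IAO basis.

B: Take S3-C5. Where does it stand on the climb?

A: Once 2% of the stretch of the path in which the bonds change lies behind, the electronic energy at B3LYP-D3(BJ)/def2-SVP in the gas phase has come to 6.7 kcal/mol above the minimum at the reactant end of the path; S3-C5 measures 1.99 Å (bond order 0.89).

B: Does the path have one stage or several?

A: The blind forecast that the path would run in one stage holds: along the path the bonds change in one stage.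

B: How far along the stretch does S3-C5 reach the midpoint of its change?

A: S3-C5 has made half of its change by 54% of the stretch of the path in which the bonds change.

B: Where does the transition state lie?

A: The transition state comes at 70% of that stretch.

B: And judged by the bond order of S3-C5?

A: The blind forecast that the transition state would be central does not hold: early or late is judged here by the bond order: the breaking bond has come 73% of its way at the transition state (early under 40%, late over 60%), which makes it late; the place on the way, in per cent of the stretch, is a second measure.

B: How high is the saddle point?

A: The calculation gives a barrier of 31.3 kcal/mol at ωB97M-V/def2-TZVP//B3LYP-D3(BJ)/def2-SVP in the gas phase, in electronic energy, above the minimum at the reactant end of the path. Beside it stands a barrier of 23.5 kcal/mol at B3LYP-D3(BJ)/def2-SVP in the gas phase, in electronic energy, above the minimum at the reactant end of the path. The blind forecast of 26.0 kcal/mol for the barrier in electronic energy above the minimum at the reactant end of the path at B3LYP-D3(BJ)/def2-SVP in the gas phase was 2.5 kcal/mol too high.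

B: Where does S3-C5 stand just past the saddle point?

A: Once 74% of the stretch of the path in which the bonds change lies behind, the electronic energy at B3LYP-D3(BJ)/def2-SVP in the gas phase has come to 23.4 kcal/mol above the minimum at the reactant end of the path; S3-C5 measures 2.68 Å (bond order 0.23). At 74% of that stretch the path is not yet at its end: the energy there lies 7.0 kcal/mol above the minimum at the product end of the path. The step comes with a 16.4 kcal/mol reaction energy at B3LYP-D3(BJ)/def2-SVP in the gas phase, in electronic energy, between the minima at the two ends of the path. At this level and between these minima, the open-chain compound lies further above the closed ring than the forecaster expected.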